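Let us start with what is drawn on the board. The diene is `C/C=C/C=C/OC`, with labels `CO/[CH:8]=[CH:2]/[CH:9]=[CH:1]/C`: a methoxy group sits on C8, a methyl group on C1, and C2 and C9 are the inner carbons. Its partner is `N#C/C=C/Cl`, with labels `N#C/[CH:5]=[CH:6]/Cl`: the cyano group sits on C5 and the chlorine on C6. To reach `CO[C@H:8]1[CH:2]=[CH:9][C@@H:1](C)[C@@H:5](C#N)[C@@H:6]1Cl`, C1-C5 forms and C8-C6 forms. C9-C2 rises to a double bond. C1-C9 drops to a single bond, C2-C8 drops to a single bond, and C5-C6 drops to a single bond. The reacting atoms form a ring of six at the transition state, and its shape is endo. In the product, C8, C1, C5 and C6 are all stereocentres.

Before we look at any energy, we ask what somebody with only these drawings would say. The forecaster reasoned that the methoxy group pushes electron density toward C1, with the methyl group expected, probably mistakenly, to add to it: a methyl group on C1 tends to push density the other way, toward C8. It thought that the cyano group pulls density out of the alkene and that C6 should be the site most depleted. The forecaster judged the pairing of C1 with C5 to be the less usual polarity match, which it expected to make the climb somewhat costlier. The substituents on both diene ends and both alkene carbons were expected to push the barrier the same way. For the reaction energy, the forecaster argued that trading two pi bonds for two sigma bonds should release a lot, and it thought that four substituents on the new ring would temper that gain.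

Now we need a convention: the level is ωB97M-V/def2-TZVP//B3LYP-D3(BJ)/def2-SVP in the gas phase and the energies are given in electronic energy, unless something else is named; a barrier is counted from the separated molecules. For our saddle point we write down a barrier in electronic energy above the separated molecules at ωB97M-V/def2-TZVP//B3LYP-D3(BJ)/def2-SVP in the gas phase that comes to 19.6 kcal/mol. The blind forecast of 18.0 kcal/mol for the barrier in electronic energy above the separated molecules at ωB97M-V/def2-TZVP//B3LYP-D3(BJ)/def2-SVP in the gas phase lies 1.6 kcal/mol under the calculated value and counts as a hit. On the other side of the hill stands a reaction energy of -41.2 kcal/mol in electronic energy between the separate, relaxed molecules of the two sides at ωB97M-V/def2-TZVP//B3LYP-D3(BJ)/def2-SVP in the gas phase. As to the product side, the blind forecast of -33.0 kcal/mol for the reaction energy in electronic energy between the separate, relaxed molecules of the two sides at ωB97M-V/def2-TZVP//B3LYP-D3(BJ)/def2-SVP in the gas phase lies 8.2 kcal/mol over the calculated value.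

That is one number for the barrier, and we have others for the same saddle point. Keeping the structures fixed, on the geometries optimised at B3LYP-D3(BJ)/def2-SVP, the saddle point's and those of the minima on both sides, the barrier in electronic energy above the separated molecules in the gas phase comes to 13.9 kcal/mol at B3LYP-D3(BJ)/def2-SVP, 25.6 kcal/mol at B3LYP/6-31G(d), 19.2 kcal/mol at M06-2X/def2-TZVP, 18.0 kcal/mol at ωB97X-D/def2-SVP and 19.6 kcal/mol at ωB97M-V/def2-TZVP. We can also write these as steps away from the geometry's own level. In electronic energy in the gas phase, the change from B3LYP-D3(BJ)/def2-SVP to ωB97X-D/def2-SVP//B3LYP-D3(BJ)/def2-SVP raises the barrier, counted from the separated molecules, by 4.1 kcal/mol. In electronic energy in the gas phase, the change from B3LYP-D3(BJ)/def2-SVP to M06-2X/def2-TZVP//B3LYP-D3(BJ)/def2-SVP raises the barrier, counted from the separated molecules, by 5.3 kcal/mol. Next on the board, in electronic energy in the gas phase, the change from B3LYP-D3(BJ)/def2-SVP to B3LYP/6-31G(d)//B3LYP-D3(BJ)/def2-SVP raises the barrier, counted from the separated molecules, by 11.7 kcal/mol.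

The surroundings come at the end. Going from the gas phase to a conductor-like polarizable continuum model of toluene at B3LYP-D3(BJ)/def2-SVP, in electronic energy, moves the barrier, counted from the separated molecules, by 0.1 kcal/mol, which counts as about the same. With the second toluene model, going from the gas phase to the SMD (solvation model based on density) continuum model of toluene at B3LYP-D3(BJ)/def2-SVP, in electronic energy, moves the barrier, counted from the separated molecules, by 0.7 kcal/mol, which counts as about the same. Going from the gas phase to a conductor-like polarizable continuum model of acetonitrile at B3LYP-D3(BJ)/def2-SVP, in electronic energy, moves the barrier, counted from the separated molecules, by 0.1 kcal/mol, which counts as about the same. And for the remaining medium, going from the gas phase to the SMD (solvation model based on density) continuum model of acetonitrile at B3LYP-D3(BJ)/def2-SVP, in electronic energy, moves the barrier, counted from the separated molecules, by 0.2 kcal/mol, which counts as about the same.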